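We have `CCO/[CH:2]=[CH:5]/[CH2:1][O:9][CH:7]=[CH2:3]` on the board, and we start with what sits on the reacting atoms. An ethoxy group stands on C2, and C2 is double-bonded to C5. C5 is joined to C1, a methylene carbon bound to O9. O9 carries the vinyl unit of C7 and C3, where C3 is a methylene end and C7 bears one hydrogen. Neither C3 nor C7 carries any further group.

Now let us mark what has to change. C3-C2 forms and O9-C1 breaks. C7-O9 rises to a double bond, and C1-C5 rises to a double bond. C3-C7 drops to a single bond, and C5-C2 drops to a single bond. Written out with its labels, the chair path runs `CCO/[CH:2]=[CH:5]/[CH2:1][O:9][CH:7]=[CH2:3]>>CCO[C@@H:2]([CH2:3][CH:7]=[O:9])[CH:5]=[CH2:1]`. The boat path changes the very same bonds. The reacting atoms form a ring of six atoms at the transition state, and the two paths go by the shape of that ring: chair on one, boat on the other. The chair path ends at `[CH2:1]=[CH:5][C@H:2]([CH2:3][CH:7]=[O:9])OCC` and the boat path at `[CH2:1]=[CH:5][C@@H:2]([CH2:3][CH:7]=[O:9])OCC`, two structures that are mirror images. The hand drawn is arbitrary: the reactant is achiral, so each path gives both enantiomers equally.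

What would one guess from the drawing alone? The forecaster judged that the trans double bond would put the ethoxy group pseudo-equatorial in the chair and away from the vinyl part. It reasoned that electron donation from the ethoxy group should ease both transition states alike. The forecaster argued that the chair should stagger all six ring atoms. The boat would eclipse the two carbon-carbon double bonds across the ring. The forecaster expected that the chair path would have the lower barrier. It also guessed how wide the gap between the two barriers would be.

Energies are given in electronic energy at ωB97M-V/def2-TZVP//B3LYP-D3(BJ)/def2-SVP in the gas phase, unless something else is named, and a barrier is counted from the reactant at its lowest located minimum. Concerning the ordering of the two paths, the blind forecast that the chair path would have the lower barrier holds: the barrier in electronic energy above the reactant at its lowest located minimum at ωB97M-V/def2-TZVP//B3LYP-D3(BJ)/def2-SVP in the gas phase on the chair path, 33.5 kcal/mol, is lower than that on the boat path, 36.4 kcal/mol. The blind forecast of 5.0 kcal/mol for the gap by which the chair path would lie below the other, both barriers taken in electronic energy above the reactant at its lowest located minimum at ωB97M-V/def2-TZVP//B3LYP-D3(BJ)/def2-SVP in the gas phase, came out 2.1 kcal/mol too large. The barrier in electronic energy above the reactant at its lowest located minimum at ωB97M-V/def2-TZVP//B3LYP-D3(BJ)/def2-SVP in the gas phase of the boat path lies 2.9 kcal/mol above that of the chair path, and the chair path is favoured over the boat path, of the paths computed.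

What about the two ends of the reaction? The reaction energy in electronic energy between the separate, relaxed molecules of the two sides at ωB97M-V/def2-TZVP//B3LYP-D3(BJ)/def2-SVP in the gas phase on the chair path, -12.7 kcal/mol, and that on the boat path, -12.7 kcal/mol, are about the same.

Let us now draw the two saddle points and ask how far each bond has moved. By bond order is meant the Wiberg bond order in the IAO basis, by charge the IAO charge, at B3LYP-D3(BJ)/def2-SVP. Take the chair: the optimised structure has 2.39 Å for C3-C2 and 2.05 Å for O9-C1 at the chair transition state. O9-C1 is further along than C3-C2 at the chair transition state. On the boat path the same two bonds stand at 2.46 Å for C3-C2 and 2.10 Å for O9-C1 at the boat transition state. O9-C1 is further along than C3-C2 at the boat transition state.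

Where along the path do these saddle points stand? The transition state is central in both paths. And the charges on the four atoms at the ends of the two bonds? The two paths are about the same in the charge on C3, the charge on O9, the charge on C1 and the charge on C2, all at the transition state.

We go through the distances bond by bond. For the breaking bond, O9-C1 at the chair transition state, 2.05 Å, is shorter than that bond at the boat transition state, 2.10 Å. For the forming bond, C3-C2 at the chair transition state, 2.39 Å, is shorter than that bond at the boat transition state, 2.46 Å.

Does the C3-C2 distance at the transition state go along with the barrier here?

In this pair the lower barrier in electronic energy above the reactant at its lowest located minimum at ωB97M-V/def2-TZVP//B3LYP-D3(BJ)/def2-SVP in the gas phase goes with the shorter C3-C2 distance at the transition state.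

One more pair of barriers remains for the board. The barrier in electronic energy above the reactant at its lowest located minimum at B3LYP-D3(BJ)/def2-SVP in the gas phase on the boat path, 29.8 kcal/mol, is higher than that on the chair path, 27.7 kcal/mol.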